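Start with the groups on the reacting atoms in `C[C:5]#[N+:1][N-:6]/[C:2](C)=[N:3]/C1CCCC1>>C[c:5]1[n:1][n:6][c:2](C)[n:3]1C1CCCC1`: a methyl group sits on C5, another methyl group sits on C2, and a cyclopentyl group sits on N3. The step drawn here, read from left to right, is a ring closure of an N-imidoyl nitrile imine to a 4H-1,2,4-triazole. What do you have on the left? You have an open chain of five atoms, C5, N1, N6, C2 and N3, with C5-N1 drawn as a triple bond and C2-N3 drawn as a double bond. N1 carries a formal positive charge and N6 a formal negative charge. C5 and N3 are the two ends of that chain. C5 has two neighbours there, its methyl carbon and N1. And what do you have on the right? You have a neutral molecule with a five-membered ring, and the ring carries no formal charges. Which bond is new? C5-N3 forms and joins the two chain ends, so C5 gains N3 as a third neighbour and N3 has C5, C2 and the cyclopentyl carbon around it. Which bond is gone? None breaks. Now take one Kekulé drawing of the ring: C5-N1 is a double bond, N6-C2 rises to a double bond, and C2-N3 drops to a single bond. By reaction energy is meant the difference between the reactant and the product, each at its lowest located minimum; both levels are run on one set of geometries, from B3LYP-D3(BJ)/def2-SVP; all energies are electronic energies in the gas phase. At B3LYP-D3(BJ)/def2-SVP this step's reaction energy is -55.6 kcal/mol; at B3LYP-D3(BJ)/def2-TZVP it is -54.5 kcal/mol, a shift of +1.1 kcal/mol. Over 33 counted steps of this class, the shift has a median of +1.2 kcal/mol, eight of ten from +1.0 kcal/mol to +2.2 kcal/mol; this step is among those counted and lies inside that span. With a further step of this class in hand, add 1.2 kcal/mol to its reaction energy at B3LYP-D3(BJ)/def2-SVP to estimate the one at B3LYP-D3(BJ)/def2-TZVP, allowing 1.0 kcal/mol, as far as that span reaches from the median; it is the shift's spread that the margin measures: how near either level comes to the true value is another matter. Applied to this step, the rule turns -55.6 kcal/mol into -54.4 kcal/mol (plus 1.2 kcal/mol); the value computed at B3LYP-D3(BJ)/def2-TZVP is -54.5 kcal/mol; the difference, 0.1 kcal/mol, is inside the margin.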